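`N#Cc1ccc(S[C:9]([O:6][CH2:7][CH:1]=[CH2:5])=[S:3])cc1`

Which atoms change partners in this step, and what sits next to them? Let us take it slowly and start with the groups on the reacting atoms, as the structures show them. C9 carries S3 by a double bond, O6 by a single bond, and a third atom, an unlabelled sulfur that bears a benzene ring with a cyano group at the position opposite that sulfur. O6 carries an allyl group of three carbons: the methylene carbon C7, then C1 with its one hydrogen, then the methylene end C5, which is double-bonded to C1. Here is the step as drawn: `N#Cc1ccc(S[C:9]([O:6][CH2:7][CH:1]=[CH2:5])=[S:3])cc1>>N#Cc1ccc(S[C:9](=[O:6])[S:3][CH2:5][CH:1]=[CH2:7])cc1`. The step drawn here, read from left to right, is a [3,3] rearrangement of an O-allylic thiono compound to the S-allylic thiolo compound, drawn as one step.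

Now read along the left-hand structure. The six atoms S3, C9, O6, C7, C1 and C5 make up an open chain, with S3 at one end and C5 at the other. On the right-hand side, S3-C5 forms, a new bond between those two ends. O6-C7 breaks, and O6 is left with C9 as its one partner. C9-O6 rises to a double bond, and S3-C9 drops to a single bond. Within the three carbons, C1-C5 drops to a single bond and C7-C1 rises to a double bond. The product has a carbonyl group at C9, with two sulfur atoms on that carbon: S3 and the one bearing the cyano-substituted ring. Its allyl group hangs on S3 through C5, and C7 is now the free methylene end.

The comparison is of electronic energies in the gas phase; the two levels differ in how the energy is computed, not in the structures: the geometries are those of B3LYP-D3(BJ)/def2-SVP; a reaction energy is the difference between the reactant and the product, each at its lowest located minimum. This step's reaction energy reads -12.8 kcal/mol at B3LYP-D3(BJ)/def2-SVP and -15.2 kcal/mol at B3LYP-D3(BJ)/def2-TZVP: a shift of -2.4 kcal/mol. Among the 367 steps counted for this class, the shift has a median of -2.3 kcal/mol, eight of ten from -2.7 kcal/mol to -1.8 kcal/mol; this step, one of those counted, lies inside that span. As to a further step of the class, its reaction energy at B3LYP-D3(BJ)/def2-SVP less 2.3 kcal/mol stands for the one at B3LYP-D3(BJ)/def2-TZVP; 0.5 kcal/mol is the margin, as far as that span reaches from the median; the margin tells how well the one level can stand in for the other in this class, not how accurate either is. On this step: -12.8 kcal/mol less 2.3 kcal/mol gives -15.1 kcal/mol; the calculation at B3LYP-D3(BJ)/def2-TZVP has -15.2 kcal/mol, a gap of 0.1 kcal/mol, inside the margin; without the median shift the two values lie 2.4 kcal/mol apart.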